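Student: What does this step do to its atoms, and what does its barrier tell me about a further step of the same class?

Tutor: Start with the groups at the reacting atoms, which you can read from the drawing: `CC(=O)[N-:4]/[N+:9](C)=[N:6]/C.C[Se][CH:5]=[CH2:7]>>C[Se][C@@H:5]1[N:6](C)[N:9](C)[N:4](C(C)=O)[CH2:7]1`. The step drawn here, read from left to right, is a 1,3-dipolar cycloaddition of an azimine to an alkene. In the azimine, N4 carries an acetyl group and the formal negative charge, N9 carries a methyl group and the formal positive charge, and N6, joined to N9 by a double bond, carries a methyl group of its own. In the alkene, C5 carries the methylseleno group and one hydrogen, and C7 is a methylene end with two hydrogens. Now pair up the ends. N6-C5 forms, which joins the methyl-bearing nitrogen to the carbon that holds selenium. N4-C7 forms, which joins the acetyl-bearing nitrogen to the methylene end. N6-N9 drops to a single bond, and C5-C7 drops to a single bond. The product has five ring members, three nitrogens in a row and two carbons, and it carries no formal charges. C5 is a stereocentre there, drawn with one configuration.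

Each barrier stands above the separated molecules; the level is B3LYP-D3(BJ)/def2-SVP throughout, and the kind of energy is electronic; the structures are the gas-phase ones throughout, and a solvent model is laid on them in single-point calculations. This step's barrier is 5.2 kcal/mol in the gas phase and 7.7 kcal/mol in a conductor-like polarizable continuum model of toluene, and the shift is +2.5 kcal/mol. In the class as counted, 203 steps, the same change of medium shifts the barrier by +2.3 kcal/mol in the median, and by +1.0 kcal/mol to +3.5 kcal/mol in eight of ten; this step belongs to those counted and lies within that span. When a further step of the class is taken up, to get the barrier in the conductor-like model of toluene, add 2.3 kcal/mol to the one in the gas phase; the margin that goes with the estimate is 1.3 kcal/mol (so far does the span reach from its median); what the margin covers is the shift's spread among the counted steps, not a model's error; more than half of the median shift is margin here (1.3 kcal/mol of 2.3 kcal/mol): the direction carries to a further step, the size much less so. On the present step 5.2 kcal/mol plus 2.3 kcal/mol comes out at 7.5 kcal/mol; the barrier computed in the conductor-like model of toluene is 7.7 kcal/mol; the gap, 0.2 kcal/mol, lies inside the margin; without the 2.3 kcal/mol of the rule the gap is 2.5 kcal/mol. This step's gas-phase barrier is better taken from ωB97M-V/def2-TZVP, which on the same geometries gives 12.6 kcal/mol.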